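`COC(OC)/[C:5](C)=[S+:1]/[O-:8].FC(F)(F)[C:2]#[C:6]C(F)(F)F>>COC(OC)[C@:5]1(C)[S:1][O:8][C:6](C(F)(F)F)=[C:2]1C(F)(F)F`

`C/[C:5](c1cccc([N+](=O)[O-])c1)=[S+:1]\[O-:8].FC(F)(F)[C:2]#[C:6]C(F)(F)F>>C[C@@:5]1(c2cccc([N+](=O)[O-])c2)[S:1][O:8][C:6](C(F)(F)F)=[C:2]1C(F)(F)F`

One class holds both reactions shown: taken from left to right as drawn, either one is a 1,3-dipolar cycloaddition of a sulfine (a thiocarbonyl oxide) to an alkyne.

The single change between the dimethoxymethyl member and the 3-nitrophenyl member is the group on C5, for which each member is named. On the left-hand side of each reaction stand two molecules. One is a sulfine, in which C5 carries a methyl group and the changed group and is double-bonded to S1; S1 bears a positive formal charge and is bonded to O8, which bears a negative one. The other is an alkyne with the triple bond C2-C6 and a trifluoromethyl group on each of these two carbons. On the right-hand side of each reaction stands one molecule, with a ring of five atoms: C5, S1, O8, C6 and C2. The right-hand side has two bonds that the left-hand side lacks: C5-C2 and O8-C6 form. C5-S1 drops to a single bond, and C2-C6 drops to a double bond. The formal charges on S1 and O8 are gone, and C5 is a stereocentre, bonded to S1, C2, the methyl group and the changed group. On both sides the changed group sits directly on C5, an atom whose bonds change. In the dimethoxymethyl member, the carbon bonded to C5 bears two methoxy groups. In the 3-nitrophenyl member, a carbon of the benzene ring is bonded to C5, and the nitro group stands further off, meta to that carbon.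

Only the medium changes; the reaction energies stay electronic and at B3LYP-D3(BJ)/def2-SVP; one definition serves both members: right-hand side less left-hand side, taken between the separate, relaxed molecules of the two sides; lower means further towards the negative; at 1.0 kcal/mol or less apart, two reaction energies are too close to call; the structures of reactants and products were optimised once, in the gas phase, and both media use them.

The reaction energies in the gas phase are -69.9 kcal/mol (the dimethoxymethyl member) and -63.9 kcal/mol (the 3-nitrophenyl member); the dimethoxymethyl member's reaction energy is the lower of the two, by 6.0 kcal/mol.

The dimethoxymethyl member has a reaction energy of -68.1 kcal/mol in a conductor-like polarizable continuum model of toluene, the 3-nitrophenyl member one of -62.5 kcal/mol; the difference comes to 5.6 kcal/mol, and the lower value belongs to the dimethoxymethyl member.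

The 3-nitrophenyl member's reaction energy less the dimethoxymethyl member's equals the energy of an exchange on paper, in which the 3-nitrophenyl member's reaction runs forwards and the dimethoxymethyl member's backwards.

As the medium changes, the dimethoxymethyl member's reaction energy shifts by +1.8 kcal/mol, the 3-nitrophenyl member's by +1.4 kcal/mol; the difference was +6.0 kcal/mol and becomes +5.6 kcal/mol: a change of 0.4 kcal/mol.

The count for this class covers 566 pairs built from 461 reactions: 0.3 kcal/mol is the median size of a difference's change, 2.5 kcal/mol that of a reaction energy's shift; in eight pairs out of ten the change is 0.5 kcal/mol or less; of 435 pairs with a lower member in the gas phase, that member is still the lower in the conductor-like model of toluene in 422, the other one in none, and the call is too close in 13; that count includes this pair.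

If a further pair from the class is to be judged, take the difference as it stands in the gas phase and use that value in the conductor-like model of toluene: eight pairs out of ten stay within 0.5 kcal/mol; the ranking is kept in 422 of 435 ranked pairs; for a single reaction energy the median shift is 2.5 kcal/mol, two times the difference's 0.3 kcal/mol or more; the accuracy of the continuum model is not what these counts test.

For this pair the rule is off by 0.4 kcal/mol, a miss within the 0.5 kcal/mol that covers eight pairs in ten; the dimethoxymethyl member stays the lower member, in the gas phase and in the conductor-like model of toluene.

How often such an estimate holds was counted on some computed cases of the class; for further cases it may hold less often.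

A basis as small as def2-SVP describes oxidised sulfur poorly. B3LYP-D3(BJ)/def2-SVP puts the gas-phase reaction energies too low: on the same geometries ωB97M-V/def2-TZVP gives -57.3 kcal/mol for the dimethoxymethyl member and -54.5 kcal/mol for the 3-nitrophenyl member.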